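`C[C:9](C)=[C:5](O)[CH3:2].C[C:4](C)=[CH2:8]`

Let us start with the bonds. C9-C4 forms and C8-H2 forms, while C2-H2 breaks. That is what we read when we set `C[C:9](C)=[C:5](O)[CH3:2]` and `C[C:4](C)=[CH2:8]` beside `C[C:4](C)([CH3:8])[C:9](C)(C)[C:5](O)=[CH2:2]`.

We walk round the atoms. H2 sits on the methyl carbon C2, which hangs on C5, the carbon that bears the hydroxyl group. C5 is double-bonded to C9, and C9 carries two methyl groups. In the other molecule C4, also with two methyl groups, is double-bonded to the methylene carbon C8. In the product C9-C5 drops to a single bond, C4-C8 drops to a single bond, and C5-C2 rises to a double bond. C8 has become a methyl group, and C4 and C9 are now two neighbouring carbons with four carbon substituents each.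

At the saddle point the reacting atoms H2, C2, C5, C9, C4 and C8 form a ring of six atoms. The stationary points we draw were optimised at B3LYP-D3(BJ)/def2-SVP, and every other level enters as a single point on them.

How high is the climb from the two molecules to this ring? And how far does the answer differ from one level to another? A word on conventions: barriers are counted from the separated molecules; unless something else is named they are given in electronic energy, in the gas phase, at B3LYP-D3(BJ)/def2-SVP.

For this step, the barrier in electronic energy above the separated molecules in the gas phase, always with the saddle point and the minima on both sides as optimised at B3LYP-D3(BJ)/def2-SVP, comes to 30.5 kcal/mol at B3LYP-D3(BJ)/def2-SVP, 41.8 kcal/mol at B3LYP/def2-SVP, 38.4 kcal/mol at M06-2X/def2-TZVP and 39.7 kcal/mol at ωB97M-V/def2-TZVP.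

What does the dispersion term do here? We find that at B3LYP-D3(BJ)/def2-SVP, in electronic energy, the D3(BJ) dispersion term lowers the barrier, counted from the separated molecules, by 11.3 kcal/mol.

Now the two levels with the other basis set, each held against the geometry's own level. We take them in the order already used: set against B3LYP-D3(BJ)/def2-SVP, M06-2X/def2-TZVP//B3LYP-D3(BJ)/def2-SVP raises the barrier, counted from the separated molecules, by 7.9 kcal/mol, both in electronic energy in the gas phase. For the other of the pair, set against B3LYP-D3(BJ)/def2-SVP, ωB97M-V/def2-TZVP//B3LYP-D3(BJ)/def2-SVP raises the barrier, counted from the separated molecules, by 9.1 kcal/mol, both in electronic energy in the gas phase.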